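`COC(=O)[C:7]1=[CH:1][C@@H:6]2[C@@H](c3ccoc3)C[C@H:8]1[O:2][C:9]2=O`

C6-C9 and C8-O2 are the bonds to look for in `COC(=O)[C:7]1=[CH:1][C@@H:6]2[C@@H](c3ccoc3)C[C@H:8]1[O:2][C:9]2=O>>COC(=O)[C:7]1=[CH:8]C[C@H](c2ccoc2)[CH:6]=[CH:1]1.O=[C:9]=[O:2]`, and both have to break. As drawn, from left to right, this step is a retro-Diels-Alder loss of carbon dioxide from the bicyclic adduct of a 2-pyrone and an alkene.

The left side is one molecule, `COC(=O)[C:7]1=[CH:1][C@H:6]2[C:9](=O)[O:2][C@@H:8]1C[C@@H]2c1ccoc1`, with C6 and C8 as its bridgeheads, each carrying one hydrogen. Three bridges of two atoms each join these bridgeheads. The first is C1 and C7, with a double bond between them. The second is the lactone unit, in which C9 is a carbonyl carbon bonded to C6 and O2 is the ring oxygen bonded to C8. The third is a saturated bridge: a carbon carrying one hydrogen and a furan ring is bonded to C6, and a methylene group is bonded to C8. The furan is joined through a ring carbon that is not next to its oxygen. C7 carries a methyl ester, whose carbonyl carbon is bonded directly to C7.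

The right side has two molecules. One is `O=[C:9]=[O:2]`, carbon dioxide, built from C9, O2 and the carbonyl oxygen of C9. The other is `COC(=O)[C:7]1=[CH:8]C[C@H](c2ccoc2)[CH:6]=[CH:1]1`, a ring of six carbons with two double bonds. No new link between two atoms appears on the product side. C6-C1 rises to a double bond, and so does C7-C8. C1-C7 drops to a single bond and joins the two ring double bonds. O2-C9 rises to a double bond, which gives C9 two double bonds to oxygen.

A reaction energy is the difference between the separate, relaxed molecules of the two sides; the energies are electronic, in the gas phase; only the level of the energy changes: the geometries are those of B3LYP-D3(BJ)/def2-SVP. At B3LYP/def2-SVP this step's reaction energy is -8.0 kcal/mol; at B3LYP-D3(BJ)/def2-SVP it is -2.3 kcal/mol; that is a shift of +5.7 kcal/mol. Over 384 counted steps of this class, shifts run from +5.5 kcal/mol to +7.2 kcal/mol in eight cases of ten, with a median of +6.2 kcal/mol; this step is among those counted and lies inside that span. On a further step of the class, the estimate of the reaction energy at B3LYP-D3(BJ)/def2-SVP is the value at B3LYP/def2-SVP plus 6.2 kcal/mol, give or take 1.0 kcal/mol (how far the span above reaches from its median); the margin tells how well the one level can stand in for the other in this class, not how accurate either is. Applied to this step, the rule turns -8.0 kcal/mol into -1.8 kcal/mol (plus 6.2 kcal/mol), against -2.3 kcal/mol at B3LYP-D3(BJ)/def2-SVP, a gap of 0.5 kcal/mol, inside the margin.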